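`C=C/[CH:2]=[N+:6](\C)[CH2-:8].CO[CH:9]=[CH2:1]>>C=C[C@@H:2]1[N:6](C)[CH2:8][CH2:1][C@H:9]1OC`

`C=C/[CH:2]=[N+:6](\C)[CH2-:8].N#CC[CH:9]=[CH2:1]>>C=C[C@@H:2]1[N:6](C)[CH2:8][CH2:1][C@H:9]1CC#N`

The pair shown is made of two reactions of a single class: from left to right as drawn, a 1,3-dipolar cycloaddition of an azomethine ylide to an alkene each time.

One group separates the two drawings: the methoxy member carries a methoxy group on C9, where the cyanomethyl member carries a cyanomethyl group. On the left-hand side of each reaction stand two molecules. One is common to both members: the azomethine ylide `C=C/[CH:2]=[N+:6](/[CH2-:8])C`, with a positive formal charge on N6, a negative formal charge on C8 and a vinyl group on C2. The other is the alkene with its double bond between C9 and C1: `[CH2:1]=[CH:9]OC` in the methoxy member, `[CH2:1]=[CH:9]CC#N` in the cyanomethyl member. On the right-hand side stands one uncharged molecule, `C=C[C@H:2]1[C@H:9](OC)[CH2:1][CH2:8][N:6]1C` in the methoxy member and `C=C[C@H:2]1[C@H:9](CC#N)[CH2:1][CH2:8][N:6]1C` in the cyanomethyl member, each with a five-membered ring of C2, N6, C8, C1 and C9. Two bonds form, C2-C9 and C8-C1. C2-N6 drops to a single bond, and C9-C1 drops to a single bond. The varied group stands directly on C9, an atom whose bonds change: on an alkene carbon at the left, on a ring carbon bonded to C2 and C1 at the right. The methoxy member joins it to C9 through oxygen, the cyanomethyl member through a methylene carbon, with the cyano group one atom removed from C9.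

Right-hand side less left-hand side, taken between the separate, relaxed molecules of the two sides: that is either member's reaction energy; what is compared throughout is the electronic reaction energy at B3LYP-D3(BJ)/def2-SVP; in the solvent model no structure is relaxed again: reactants and products stand as optimised in the gas phase; a difference of 1.0 kcal/mol or less is too close to call; above that, the lower reaction energy is the more negative or less positive one.

For the reaction energy in the gas phase the calculation returns -57.2 kcal/mol for the methoxy member and -63.6 kcal/mol for the cyanomethyl member; the cyanomethyl member's reaction energy is the lower of the two, by 6.4 kcal/mol.

In a conductor-like polarizable continuum model of acetonitrile the methoxy member shows a reaction energy of -53.3 kcal/mol, the cyanomethyl member one of -59.7 kcal/mol: the cyanomethyl member is lower in reaction energy by 6.4 kcal/mol.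

The difference, the cyanomethyl member's reaction energy less the methoxy member's, is itself a reaction energy: that of a formal exchange, the cyanomethyl member's reaction run forwards and the methoxy member's run backwards.

Putting the conductor-like model of acetonitrile in place of the gas phase shifts the methoxy member's reaction energy by +3.9 kcal/mol and the cyanomethyl member's by +3.9 kcal/mol; the difference is -6.4 kcal/mol both times: unchanged to the tenth.

The count for this class covers 381 pairs built from 354 reactions: signs aside, the median is 4.3 kcal/mol for a reaction energy's shift and 0.5 kcal/mol for a difference's change, and 1.0 kcal/mol bounds the change in eight pairs out of ten; of 298 pairs with a lower member in the gas phase, that member is still the lower in the conductor-like model of acetonitrile in 280, the other one in none, and the call is too close in 18; this pair was itself counted.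

If the pair is a new one of this class, the difference in the conductor-like model of acetonitrile can be put equal to the one in the gas phase, a rule that is off by 1.0 kcal/mol or less eight times out of ten; in 280 of the 298 ranked pairs the lower member stays the same; single reaction energies are shifted at least twice as much, 4.3 kcal/mol against 0.5 kcal/mol in the median; the counts compare one setting with the other and give no verdict on the continuum model.

The rule holds exactly here: the difference is the same to the tenth at both settings; and the cyanomethyl member keeps the lower reaction energy from the gas phase to the conductor-like model of acetonitrile.

How often such an estimate holds was counted on some computed cases of the class; for further cases it may hold less often.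

B3LYP-D3(BJ)/def2-SVP puts the gas-phase reaction energies too high: on the same geometries ωB97M-V/def2-TZVP gives -65.9 kcal/mol for the methoxy member and -72.2 kcal/mol for the cyanomethyl member.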